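`C1C[N+:5]([O-:4])=[CH:3]C1.C[C:2]([N+](=O)[O-])=[CH2:7]>>C[C@:2]1([N+](=O)[O-])[O:4][N:5]2CCC[C@H:3]2[CH2:7]1`

`C1C[N+:5]([O-:4])=[CH:3]C1.C[C:2](C=O)=[CH2:7]>>C[C@:2]1(C=O)[O:4][N:5]2CCC[C@H:3]2[CH2:7]1`

The two reactions shown share their class: either one, taken from left to right as drawn, is a 1,3-dipolar cycloaddition of a nitrone to an alkene.

The nitro member and the formyl member start from the same nitrone, `[O-:4][N+:5]1=[CH:3]CCC1`: a ring of five atoms in which N5 carries O4 and is double-bonded to C3, with a plus charge drawn on N5 and a minus charge on O4. Its partner on the left-hand side of each reaction is an alkene: C7 is a methylene end, and C2 carries a methyl group and one further group. On the right-hand side of each stands a single molecule with two rings of five atoms that share N5 and C3: the nitrone's ring and a new one made of O4, N5, C3, C7 and C2. The new bonds are C3-C7 and O4-C2. C3-N5 drops to a single bond, C7-C2 drops to a single bond, and the charges on N5 and O4 are gone. The one group that is changed is the further group on C2: a nitro group in the nitro member, `[CH2:7]=[C:2](C)[N+](=O)[O-]`, and a formyl group in the formyl member, `[CH2:7]=[C:2](C)C=O`. It stands directly on C2, an atom whose bonds change: on the left-hand side on a doubly bonded alkene carbon, on the right-hand side on a ring carbon that also holds O4, C7 and the methyl group.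

One definition serves both members: right-hand side less left-hand side, taken between the separate, relaxed molecules of the two sides; the same structures, those optimised in the gas phase, are used in both media; only the medium changes; the reaction energies stay electronic and at B3LYP-D3(BJ)/def2-SVP; lower means further towards the negative; at 1.0 kcal/mol or less apart, two reaction energies are too close to call.

Taken in the gas phase, the reaction energy is -34.0 kcal/mol in the nitro member's case and -25.5 kcal/mol in the formyl member's: the nitro member is lower in reaction energy by 8.5 kcal/mol.

For the reaction energy in a conductor-like polarizable continuum model of toluene the calculation returns -31.5 kcal/mol for the nitro member and -22.9 kcal/mol for the formyl member; the difference comes to 8.6 kcal/mol, and the lower value belongs to the nitro member.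

The formyl member's reaction energy less the nitro member's equals the energy of an exchange on paper, in which the formyl member's reaction runs forwards and the nitro member's backwards.

As the medium changes, the nitro member's reaction energy shifts by +2.5 kcal/mol, the formyl member's by +2.6 kcal/mol; with its sign, the difference is +8.5 kcal/mol before and +8.6 kcal/mol after the change, 0.1 kcal/mol apart.

For this class the count runs over 542 pairs, which draw on 654 reactions: by size, reaction energies shift by 2.2 kcal/mol in the median and differences change by 0.4 kcal/mol; eight in ten differences change by no more than 0.8 kcal/mol; a lower member can be named in the gas phase in 389 pairs: in the conductor-like model of toluene the same member is lower in 359, the other in none, and the call is too close in 30; this pair was itself counted for the class.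

For a pair of the class that was not counted, take the difference in the conductor-like model of toluene to be its value in the gas phase: within 0.8 kcal/mol of that value eight times out of ten; the lower member stays the lower in 359 of 389 pairs that can be ranked; for a single reaction energy the median shift is 2.2 kcal/mol: at least twice a difference's 0.4 kcal/mol; what is measured is the change of medium, not the error of the continuum model.

In this pair the difference changes by 0.1 kcal/mol, within the rule's 0.8 kcal/mol; the nitro member stays the lower member, in the gas phase and in the conductor-like model of toluene.

How often such an estimate holds was counted on some computed cases of the class; for further cases it may hold less often.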